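What comes to mind first on seeing `Cc1ncnc2c1c(Cl)cn2[C@@H]1C=C(CO)[C@@H](O)[C@H]1[OH:8].CC(C)[C:2](=O)[n+:1]1ccc(N2CCCC2)cc1.C[C:4](=O)[O-:3]>>Cc1ncnc2c1c(Cl)cn2[C@@H]1C=C(CO)[C@@H](O)[C@H]1[O:8][C:2](=O)C(C)C.C[C:4](=O)[OH:3].c1c[n:1]ccc1N1CCCC1`? The change drawn is an acyl transfer from an acyl pyridinium ion to an alcohol, with a carboxylate taking the proton. The forecaster had the drawings, the changing bonds, the method and what was asked, but no number. The forecaster thought of the acetate before anything else, and it judged acetate a very strong base in the gas phase. It reasoned that O8 would become strongly nucleophilic as H8 shifted toward O3. The acylpyridinium was expected to be highly electrophilic, although the pyrrolidino group should make the pyridine a slightly poorer leaving group.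

What would have to be paid for? The forecaster reasoned that C2 would cost energy as it became tetrahedral beside the branched isobutyryl group. It argued that the ion pair would also give up some electrostatic stabilisation as charge was neutralised. Those costs should make up the barrier, and the forecaster put a figure on them.

What should the transition state look like? The forecaster expected a single tetrahedral-like saddle point, since a neutral tetrahedral adduct carrying a pyridinium-type leaving group should be barely stable. It reasoned that the proton would be well advanced toward O3, so O8-C2 should be fairly short. The good leaving group should favour the stretching of C2-N1. The forecaster pictured the two partial bonds as similar in length, with C2-N1 slightly longer.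

Before any height is quoted, a sceptic asks what kind of number it would be. The neural network potential OrbMol v2 provided both geometries and energies. The potential was fitted to ωB97M-V with def2-TZVPD. A small network trained on related steps at the potential's target DFT level corrected the electronic energies. Values are gas-phase electronic energy, counted from the starting minimum; at the start of the path the molecules lie together as a single complex.

How much energy does the saddle point demand? The calculation arrives at a barrier of 14.4 kcal/mol. The blind forecast of 11.0 kcal/mol for the barrier ended up 3.4 kcal/mol too low. And what is the balance of the whole step? The step has a reaction energy of -1.1 kcal/mol from start to end of the path, with the products together as one complex. The barrier counts from one conformer and arrangement of the partners, and a lower one may exist.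

Now the structures again: how far has each bond changed at the saddle point? GFN2-xTB yielded the bond orders, of Wiberg's kind.

Take the proton, H8. O8-H8 breaks and H8-O3 forms. The reactant has O8-H8 at 1.00 Å at the reactant end. The saddle point shows O8-H8 measuring 1.42 Å at the saddle point, with an O8-H8 bond order of 0.19. On the acetate side, the product has H8-O3 at 0.98 Å at the product end. Then comes H8-O3 measuring 1.06 Å at the saddle, with an H8-O3 bond order of 0.64. O3 is bonded to C4 in the acetate, and that bond has a number too. The saddle point carries a C4-O3 bond order of 1.27.

What of the acyl carbon? The drawing puts the isobutyryl group on O8, one of the three hydroxyl oxygens of the substrate, and O8-C2 forms. The ester has O8-C2 at 1.38 Å at the end of the path. Then comes an O8-C2 bond order of 0.31 at the saddle point, with O8-C2 measuring 1.96 Å at the saddle. The forecast of 1.70 Å for O8-C2 proved 0.26 Å too short.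

One bond is left to ask about: C2-N1 breaks, and the pyridine comes away from the acyl carbon. The reactant has a C2-N1 separation of 1.46 Å in the path's first minimum. The saddle point shows a C2-N1 bond order of 0.81 at the saddle, with C2-N1 at 1.54 Å in the transition structure. The forecast of 1.72 Å for C2-N1 was 0.18 Å too long. Zero-point energy is left out of the electronic energies, while a hydrogen moves in this step. A hydrogen bond that is not drawn joins a hydroxyl hydrogen that stays on its atom to an oxygen (one bond from C4) at all three points. A hydrogen bond that is not drawn joins a hydroxyl hydrogen of the substrate that stays on its atom to O3 at the start. The path ends with the pyridine off the carbon, and a shallow adduct in between cannot be ruled out at the reference level.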